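`CC[n:8]1[n:1][c:2](C2CCC2)[o:6][c:7]1=O`

The question is what barrier and what reaction energy each of three levels of theory gives for the step below, and how far those numbers differ from level to level.

The ring of the reactant has five atoms: N8, N1, C2, O6 and C7. An ethyl group sits on N8 and a cyclobutyl group on C2, while C7 carries a carbonyl oxygen outside the ring and is bonded to both N8 and O6. The step as drawn is `CC[n:8]1[n:1][c:2](C2CCC2)[o:6][c:7]1=O>>CC[N-:8][N+:1]#[C:2]C1CCC1.O=[C:7]=[O:6]`. As drawn, from left to right, this step is a loss of carbon dioxide from a 1,3,4-oxadiazol-2(3H)-one to a nitrile imine. Two ring bonds must break, C2-O6 and N8-C7. The ring atoms then part into two molecules: `CC[N-:8][N+:1]#[C:2]C1CCC1`, which keeps the ethyl group on N8 and the cyclobutyl group on C2, and `O=[C:7]=[O:6]`, which takes up C7 and O6. In the drawn product, N1 bears a formal positive charge and N8 a formal negative charge.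

The saddle point and the minima on both sides were optimised at B3LYP-D3(BJ)/def2-SVP, and the other two levels are single points on those structures. How high is the saddle point above the ring, and what energy separates the ring from the two products? What follows is electronic energy at B3LYP-D3(BJ)/def2-SVP in the gas phase wherever nothing else is named, with each barrier counted from the reactant at its lowest located minimum. For the optimisation's own level, the calculation gives a 51.9 kcal/mol barrier at B3LYP-D3(BJ)/def2-SVP in the gas phase, in electronic energy, above the reactant at its lowest located minimum. The two products stand at a reaction energy of 50.6 kcal/mol at B3LYP-D3(BJ)/def2-SVP in the gas phase, in electronic energy, between the separate, relaxed molecules of the two sides.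

What do the single points give for the same saddle point? The next level to take is M06-2X/6-31G(d). Here the step has a 58.8 kcal/mol barrier at M06-2X/6-31G(d)//B3LYP-D3(BJ)/def2-SVP in the gas phase, in electronic energy, above the reactant at its lowest located minimum, and its two sides are separated by a reaction energy of 58.9 kcal/mol at M06-2X/6-31G(d)//B3LYP-D3(BJ)/def2-SVP in the gas phase, in electronic energy, between the separate, relaxed molecules of the two sides. In terms of the barrier, going from B3LYP-D3(BJ)/def2-SVP to M06-2X/6-31G(d)//B3LYP-D3(BJ)/def2-SVP, in electronic energy in the gas phase, raises the barrier, counted from the reactant at its lowest located minimum, by 6.9 kcal/mol.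

The remaining level is PBE0-D3(BJ)/def2-TZVP. The computed step there has a 56.3 kcal/mol barrier at PBE0-D3(BJ)/def2-TZVP//B3LYP-D3(BJ)/def2-SVP in the gas phase, in electronic energy, above the reactant at its lowest located minimum, and its two sides are separated by a reaction energy of 52.6 kcal/mol at PBE0-D3(BJ)/def2-TZVP//B3LYP-D3(BJ)/def2-SVP in the gas phase, in electronic energy, between the separate, relaxed molecules of the two sides. For this last pair of levels, going from B3LYP-D3(BJ)/def2-SVP to PBE0-D3(BJ)/def2-TZVP//B3LYP-D3(BJ)/def2-SVP, in electronic energy in the gas phase, raises the barrier, counted from the reactant at its lowest located minimum, by 4.4 kcal/mol.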